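`[NH:4]=[NH+:5][NH-:9].CO[C:6]#[CH:7]`

Beside the reacting atoms, the structures carry a methoxy group on C6 and one hydrogen on each of C7, N4, N5 and N9: `[NH:4]=[NH+:5][NH-:9].CO[C:6]#[CH:7]>>CO[C:6]1=[CH:7][NH:4][NH:5][NH:9]1`.

As drawn, from left to right, this step is a 1,3-dipolar cycloaddition of an azimine to an alkyne.

What is each molecule? The azimine `[NH:4]=[NH+:5][NH-:9]` is an open chain of three nitrogens, each bearing one hydrogen. N4 is joined to N5 by a double bond. N5 carries the formal positive charge, and N9, joined to N5 by a single bond, carries the formal negative charge. The two charges cancel, so the chain is neutral overall. The alkyne `CO[C:6]#[CH:7]` has a triple bond between C6 and C7. C6 bears the oxygen of the methoxy group, and C7 is the alkyne end with its hydrogen.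

Which bonds change between these atoms? Two bonds form: N4-C7 and N9-C6. The two ends of the nitrogen chain thus reach the two alkyne carbons: N4 meets the carbon with the hydrogen, and N9 meets the carbon with the methoxy group. N4-N5 drops to a single bond. C7-C6 is a triple bond on the left of the arrow and a double bond on the right. N5-N9 is drawn as a single bond on both sides.

What is new in the product? `CO[C:6]1=[CH:7][NH:4][NH:5][NH:9]1` holds a five-membered ring of three nitrogens and two carbons, with a carbon-carbon double bond in it. The methoxy group stays on that double bond, and the ring is drawn with no formal charges.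

Both barriers are electronic energies in the gas phase, counted from the separated molecules, on geometries from B3LYP-D3(BJ)/def2-SVP. At B3LYP-D3(BJ)/def2-SVP this step's barrier is 10.5 kcal/mol, at B3LYP-D3(BJ)/def2-TZVP 14.3 kcal/mol: a move by +3.8 kcal/mol. That move has a median of +5.2 kcal/mol in its class (255 steps computed alike) and runs from +3.7 kcal/mol to +6.3 kcal/mol in eight of ten: this step lies inside that span. The barrier at B3LYP-D3(BJ)/def2-SVP with the class's median added came within 1.5 kcal/mol of the barrier at B3LYP-D3(BJ)/def2-TZVP in eight of ten or more of these steps: allow for as much on a next step of the class. This step's own sum, 15.7 kcal/mol, misses its barrier at B3LYP-D3(BJ)/def2-TZVP by 1.4 kcal/mol: within the allowance.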